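Look first at what is drawn. The diene `[CH2:4]=[CH:8]/[CH:5]=[CH:1]/OC` is a chain of four carbons, C1, C5, C8 and C4, with double bonds between C1 and C5 and between C8 and C4. C1 carries an oxygen, and that oxygen carries a methyl group. In `[CH2:4]=[CH:8]/[CH:5]=[CH:1]/OC(C)=O` the chain is unchanged, and the oxygen on C1 carries an acetyl group: the methoxy group has become the acetoxy group. The partner in each case is `[CH2:6]=[CH2:9]`, with its two carbons C6 and C9. Nothing else differs between the two reactions.

Here is the methoxy reaction with its labels: `CO/[CH:1]=[CH:5]/[CH:8]=[CH2:4].[CH2:6]=[CH2:9]>>CO[C@@H:1]1[CH:5]=[CH:8][CH2:4][CH2:6][CH2:9]1`. Read it through. C4-C6 and C1-C9 are the two new bonds, and the reacting atoms form a ring of six atoms at the transition state. C8-C5 rises to a double bond. C4-C8 drops to a single bond, C5-C1 drops to a single bond, and C6-C9 drops to a single bond.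

Where, then, does the change sit? Right on a reacting atom: the oxygen of the group is bonded to C1, and C1 is one end of the new bond C1-C9. C4, at the other end of the diene, carries hydrogens alone. That leaves you with questions. What does the swap do to the barrier? Does the bond at C1 come along differently from the bond at C4? Does the step end in a different place?

For the energies, one convention: barriers are counted from the separated molecules; unless something else is named they are given in electronic energy, in the gas phase, at ωB97M-V/def2-TZVP//B3LYP-D3(BJ)/def2-SVP. Now the barrier. From the methoxy member to the acetoxy member the barrier in electronic energy above the separated molecules at ωB97M-V/def2-TZVP//B3LYP-D3(BJ)/def2-SVP in the gas phase goes down by 2.9 kcal/mol, from 23.5 kcal/mol to 20.6 kcal/mol.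

Next, the transition states, one member beside the other. For the bonds you need a measure: the bond orders are of Wiberg's kind, in the IAO basis, at B3LYP-D3(BJ)/def2-SVP. Where on the path do the two saddle points stand? The transition state is early in both members.

Begin at the atom that bears the group. With the acetoxy group on C1, how does C1-C9 stand beside C4-C6? C4-C6 and C1-C9 are about equally far along at the transition state of the acetoxy member. And if you set the methoxy member beside it, bond by bond? The two members are about the same in the mean share of their change in bond order that the two forming bonds have made, the share of its change in bond order that C4-C6 has made, the share of its change in bond order that C1-C9 has made and the synchronicity, all at the transition state.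

That leaves the end of the step. Each reaction closes a six-membered ring, with C8-C5 as its double bond and the oxygen group still on C1. Where do the two reactions end in energy? The reaction energy in electronic energy between the separate, relaxed molecules of the two sides at ωB97M-V/def2-TZVP//B3LYP-D3(BJ)/def2-SVP in the gas phase for the acetoxy member, -48.7 kcal/mol, is lower than that for the methoxy member, -42.9 kcal/mol.

What does the choice of method do? Set this pair beside the barriers you already have: the barrier in electronic energy above the separated molecules at B3LYP-D3(BJ)/def2-SVP in the gas phase for the methoxy member, 17.5 kcal/mol, is higher than that for the acetoxy member, 14.4 kcal/mol.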